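What does the barrier of the step below come to at each of several levels of theory, when the structures are optimised at one level and the energies at the others are single points on them?

The step as drawn is `Clc1ccccc1[C:6](=[CH2:5])/[CH:11]=[CH:8]\[CH:3]=[CH:9]/[CH3:1]>>Clc1ccccc1/[C:6]([CH3:5])=[CH:11]/[CH:8]=[CH:3]\[CH:9]=[CH2:1]`. C6 carries a chlorophenyl ring, with the chlorine on the ring carbon next to the point of attachment, and C6 also bears the methylene end C5. From C6 a chain of alternating double and single bonds runs through C11, C8, C3 and C9 to C1, a methyl carbon that holds H1. The chlorophenyl ring therefore stands directly beside one reacting carbon, C5, and at the far end of the chain from the other, C1.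

The step drawn here, read from left to right, is a [1,7]-sigmatropic hydrogen shift.

H1 passes from C1 to C5: the H1-C5 bond forms and the H1-C1 bond breaks. In the same step C1-C9, C3-C8 and C11-C6 each rise to a double bond, while C9-C3, C8-C11 and C6-C5 each drop to a single bond. C5 ends as a methyl carbon on C6, and C1 ends as a methylene end.

The saddle point and the minima on both sides were optimised at B3LYP-D3(BJ)/def2-SVP, and every other level named here is a single point on those structures. How high is the barrier at that level? What does a change of basis set do to it, and what does a change of functional do? What does the reaction energy come to at each level?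

For what follows, barriers are counted from the reactant at its lowest located minimum; unless something else is named they are given in electronic energy, in the gas phase, at B3LYP-D3(BJ)/def2-SVP.

The shifts come first. The opening single point changes the basis set alone. In electronic energy in the gas phase, the change from B3LYP-D3(BJ)/def2-SVP to B3LYP-D3(BJ)/6-31G(d)//B3LYP-D3(BJ)/def2-SVP raises the barrier, counted from the reactant at its lowest located minimum, by 1.5 kcal/mol. The next one changes the functional alone. In electronic energy in the gas phase, the change from B3LYP-D3(BJ)/def2-SVP to ωB97X-D/def2-SVP//B3LYP-D3(BJ)/def2-SVP raises the barrier, counted from the reactant at its lowest located minimum, by 2.3 kcal/mol. The remaining two change both the functional and the basis set, and they are taken one basis set after the other. In electronic energy in the gas phase, the change from B3LYP-D3(BJ)/def2-SVP to ωB97X-D/6-311+G(d,p)//B3LYP-D3(BJ)/def2-SVP raises the barrier, counted from the reactant at its lowest located minimum, by 4.5 kcal/mol. In electronic energy in the gas phase, the change from B3LYP-D3(BJ)/def2-SVP to ωB97X-D/def2-TZVP//B3LYP-D3(BJ)/def2-SVP raises the barrier, counted from the reactant at its lowest located minimum, by 4.7 kcal/mol.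

Now the barriers themselves, in the same order. The reference for all four shifts is a 19.6 kcal/mol barrier in electronic energy above the reactant at its lowest located minimum at B3LYP-D3(BJ)/def2-SVP in the gas phase. The single point with the new basis set alone comes to a 21.1 kcal/mol barrier in electronic energy above the reactant at its lowest located minimum at B3LYP-D3(BJ)/6-31G(d)//B3LYP-D3(BJ)/def2-SVP in the gas phase. The one with the new functional alone comes to a 21.9 kcal/mol barrier in electronic energy above the reactant at its lowest located minimum at ωB97X-D/def2-SVP//B3LYP-D3(BJ)/def2-SVP in the gas phase. Changing both gives a 24.1 kcal/mol barrier in electronic energy above the reactant at its lowest located minimum at ωB97X-D/6-311+G(d,p)//B3LYP-D3(BJ)/def2-SVP in the gas phase. The remaining single point gives a 24.4 kcal/mol barrier in electronic energy above the reactant at its lowest located minimum at ωB97X-D/def2-TZVP//B3LYP-D3(BJ)/def2-SVP in the gas phase.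

That leaves the balance between the two sides of the step, taken in the same order. The reference here is a -2.1 kcal/mol reaction energy in electronic energy between the separate, relaxed molecules of the two sides at B3LYP-D3(BJ)/def2-SVP in the gas phase. The next entry is a -2.0 kcal/mol reaction energy in electronic energy between the separate, relaxed molecules of the two sides at B3LYP-D3(BJ)/6-31G(d)//B3LYP-D3(BJ)/def2-SVP in the gas phase. Then comes a -2.1 kcal/mol reaction energy in electronic energy between the separate, relaxed molecules of the two sides at ωB97X-D/def2-SVP//B3LYP-D3(BJ)/def2-SVP in the gas phase. The third single point yields a -1.7 kcal/mol reaction energy in electronic energy between the separate, relaxed molecules of the two sides at ωB97X-D/6-311+G(d,p)//B3LYP-D3(BJ)/def2-SVP in the gas phase. The series closes with a -2.1 kcal/mol reaction energy in electronic energy between the separate, relaxed molecules of the two sides at ωB97X-D/def2-TZVP//B3LYP-D3(BJ)/def2-SVP in the gas phase.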